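`O=C1CC[N+:7](=[CH2:8])[N-:3]1.COC(=O)O[CH:1]=[CH2:9]`

In the drawing, a ring carbonyl group stands next to N3 of `O=C1CC[N+:7](=[CH2:8])[N-:3]1`, and a methoxycarbonyloxy group stands on C1 of `COC(=O)O[CH:1]=[CH2:9]`. The product as drawn is `COC(=O)O[C@H:1]1[CH2:8][N:7]2CCC(=O)[N:3]2[CH2:9]1`. The step drawn here, read from left to right, is a 1,3-dipolar cycloaddition of an azomethine imine to an alkene. The first molecule is a five-membered ring of N3, N7, two methylene carbons and the carbonyl carbon. N3 bears the formal negative charge and is bonded to the carbonyl carbon and to N7. N7 bears the formal positive charge, and beyond its ring bonds it carries C8, an exocyclic methylene carbon joined to it by a double bond. The second molecule is a terminal alkene: C1 holds one hydrogen and the oxygen of the methoxycarbonyloxy group, and C9 is its methylene end. Two bonds form, C8-C1 and N3-C9. C8-N7 drops to a single bond, and C1-C9 drops to a single bond. In the product neither N3 nor N7 carries a formal charge, and C1, bonded to C8 and C9, is a stereocentre drawn with one configuration. The barriers told here are electronic energies, all at B3LYP-D3(BJ)/def2-SVP; a barrier is counted from the separated molecules; nothing was optimised in a solvent model: the gas-phase geometries are kept, and the energy in such a model is computed on them as they are. For this step the calculation gives a barrier of 10.4 kcal/mol in a conductor-like polarizable continuum model of acetonitrile and of 9.1 kcal/mol in the SMD (solvation model based on density) continuum model of acetonitrile; the shift with the change of model is -1.3 kcal/mol. Taking the 247 counted steps of the class together, the shifts centre on a median of -0.7 kcal/mol, with eight of ten inside -1.2 kcal/mol to -0.4 kcal/mol; this step belongs to those counted and lies below that span. If a further step of this class is in question, the estimate of the barrier in the SMD model of acetonitrile is the value in the conductor-like model of acetonitrile less 0.7 kcal/mol; the margin that goes with the estimate is 0.5 kcal/mol, the span's greatest distance from the median; the margin is as wide as the shift scatters in the class and says nothing of a model's accuracy; more than half of the median shift is margin here (0.5 kcal/mol of 0.7 kcal/mol): the direction carries to a further step, the size much less so. With this step's own numbers the rule reads 10.4 kcal/mol less 0.7 kcal/mol, or 9.7 kcal/mol, while the SMD model of acetonitrile gives 9.1 kcal/mol, and that leaves 0.6 kcal/mol, outside the margin; with nothing taken off the gap would be 1.3 kcal/mol.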